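`CC(C)[n:4]1[n:8][c:9](C)[o:2][c:5]1=O`

C9-O2 and N4-C5 are the two bonds that have to break in `CC(C)[n:4]1[n:8][c:9](C)[o:2][c:5]1=O>>CC(C)[N-:4][N+:8]#[C:9]C.O=[C:5]=[O:2]`. The step drawn here, read from left to right, is a loss of carbon dioxide from a 1,3,4-oxadiazol-2(3H)-one to a nitrile imine.

What is the starting molecule? It is the neutral five-membered ring `C[c:9]1[n:8][n:4](C(C)C)[c:5](=O)[o:2]1`, whose ring atoms run N4, N8, C9, O2, C5 and back to N4. C9 stands between N8 and O2, and C5 stands between O2 and N4.

What sits on these atoms beyond the ring? N4 bears an isopropyl group and C9 bears a methyl group. C5 carries a carbonyl oxygen outside the ring. N8 and O2 carry no substituent, and no ring atom bears a hydrogen.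

Which bonds open the ring? C9-O2 breaks, parting the ring oxygen from the carbon with the methyl group. N4-C5 breaks, parting the carbonyl carbon from the nitrogen with the isopropyl group. These two bonds share no atom, so their loss cuts the ring into two fragments: one of two ring atoms, C5 and O2, and one of three, N4, N8 and C9.

What is new in the products? No link joins atoms that were apart in the ring; the new multiple bonds lie between neighbours. In `O=[C:5]=[O:2]`, C5-O2 is a double bond, and C5 now bears two doubly bonded oxygens. In `C[C:9]#[N+:8][N-:4]C(C)C`, C9-N8 is drawn as a triple bond, N8 bears a formal positive charge and N4 a formal negative charge, and the open chain keeps N8-N4 as its link between them.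

Counted from the reactant at its lowest located minimum: electronic energies, gas phase, geometries from B3LYP-D3(BJ)/def2-SVP throughout. 58.5 kcal/mol at M06-2X/def2-TZVP, 59.9 kcal/mol at ωB97M-V/def2-TZVP: this step's barrier moves by +1.4 kcal/mol between the two. Among the 82 steps of its class computed alike the median move is +0.8 kcal/mol; between +0.5 kcal/mol and +1.4 kcal/mol lie eight of ten: this step lies at the upper edge of that span. What to allow for on a next step of this class computed alike: 0.6 kcal/mol around the barrier at M06-2X/def2-TZVP with the class's median added, as in eight of ten or more of these steps. For this step the sum is 59.3 kcal/mol and the barrier at ωB97M-V/def2-TZVP 59.9 kcal/mol: 0.6 kcal/mol apart, within the allowance; taken as it is, the barrier at M06-2X/def2-TZVP misses that at ωB97M-V/def2-TZVP by 1.4 kcal/mol; this step is itself among the 82 steps counted.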